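`CC[C@@H:3]1[CH:5]=[CH:9][CH:4]=[CH:1]1>>CC[C:3]1=[CH:5][CH:9]=[CH:4][CH2:1]1`

`FC(F)(F)[C@@H:3]1[CH:5]=[CH:9][CH:4]=[CH:1]1>>FC(F)(F)[C:3]1=[CH:5][CH:9]=[CH:4][CH2:1]1`

The two reactions drawn here belong to one class: read from left to right, each is a [1,5]-sigmatropic hydrogen shift.

What stays the same in the ethyl member and the trifluoromethyl member: a cyclopentadiene ring of five carbons, C3, C5, C9, C4 and C1, with C3 as the one saturated ring atom, carrying H3 and one substituent. C5-C9 and C4-C1 are drawn as the double bonds. In both members H3 moves from C3 to its ring neighbour C1: H3-C1 forms and H3-C3 breaks. C3-C5 rises to a double bond. C9-C4 rises to a double bond. C5-C9 drops to a single bond. C4-C1 drops to a single bond. The one change is the group on C3: ethyl in the ethyl member, trifluoromethyl in the trifluoromethyl member. It sits directly on an atom that loses a bond, and next to C1, which gains H3. Each product is a cyclopentadiene with the group on doubly bonded C3 and with C1 as the ring's methylene carbon, holding H3.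

The zero of both barriers is the reactant at its lowest located minimum; both kinds of energy are asked on one set of geometries, optimised at B3LYP-D3(BJ)/def2-SVP, with the harmonic frequencies from there; the numbers compared are barriers at B3LYP-D3(BJ)/def2-SVP in the gas phase; two barriers that lie 1.0 kcal/mol or less apart count as too close to call; a zero-point-corrected energy holds the electronic energy and the zero-point energy of the harmonic vibrations. In electronic energy one finds a barrier of 24.6 kcal/mol for the ethyl member and of 27.1 kcal/mol for the trifluoromethyl member; the ethyl member's is the lower by 2.5 kcal/mol. The ethyl member comes to a barrier of 22.3 kcal/mol in the zero-point-corrected energy, the trifluoromethyl member to one of 24.7 kcal/mol; between the two lies a gap of 2.4 kcal/mol, the ethyl member being the lower. Between electronic energy and the zero-point-corrected energy the two barriers move by -2.3 kcal/mol (the ethyl member) and -2.4 kcal/mol (the trifluoromethyl member); with its sign, as the trifluoromethyl member's barrier less the ethyl member's, the gap reads +2.5 kcal/mol and then +2.4 kcal/mol: a move of 0.1 kcal/mol. With 146 pairs of 105 reactions of this class counted, by size, the median move is 3.0 kcal/mol for a barrier and 0.1 kcal/mol for a gap, and eight gaps of ten move by 0.2 kcal/mol or less; 58 of the pairs have a gap that is called in electronic energy: in the zero-point-corrected energy the order is kept in 56 of these, turned round in none and too close to call in 2; this pair is one of those counted. If a further pair of this class is in question, carry the gap over from electronic energy to the zero-point-corrected energy unchanged and allow 0.2 kcal/mol, which covers eight cases of ten; against a gap's 0.1 kcal/mol, a barrier's own median move is 3.0 kcal/mol: twice as much or more; the 0.2 kcal/mol comes from the spread of the gaps' moves and holds nothing of the error of the harmonic treatment. The gap of this pair moves by 0.1 kcal/mol, which lies within the 0.2 kcal/mol of eight in ten; the pair's order holds: the ethyl member has the lower barrier in electronic energy and in the zero-point-corrected energy.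

How often such an estimate holds was counted on some computed cases of the class; for further cases it may hold less often.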